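Trust nothing but the drawing to begin with: `C[SiH:1](C)[C:7](c1ccccc1)=[O:9]>>C[SiH:1](C)[O:9][C:7]c1ccccc1`. On the left, C7 carries a phenyl ring, a double bond to O9 and the silicon atom Si1. Si1 bears two methyl groups and a hydrogen. On the right, Si1 sits on O9, and C7 has only O9 and the phenyl ring as neighbours. The phenyl ring stays on C7 on both sides, and the hydrogen and both methyl groups stay on Si1. The Si1-O9 bond forms, the Si1-C7 bond breaks, and the C7-O9 bond drops to a single bond. The step drawn here, read from left to right, is a 1,2-shift of silicon from carbon to oxygen in an acylsilane.

What would one expect from these structures alone? The forecaster reasoned that the affinity of silicon for oxygen would be paid for by the lost double bond and by a divalent carbon at C7. It concluded that the product should lie above the reactant. The forecaster pictured Si1 bridging C7 and O9 at the saddle point, partly bonded to both. The forecaster argued that this bridge and the uphill energy balance would together set the barrier. An uphill step with a product-like saddle point should have a late transition state. The forecaster expected the Si1-O9 bond to change earlier along the path than the Si1-C7 bond. It reasoned that the bridge would keep silicon attached throughout. The forecaster concluded that no intermediate would appear and that the path would run in one stage.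

Now the path, from the reactant end. Unless the sentence names something else, read every energy as electronic energy at B3LYP-D3(BJ)/def2-SVP in the gas phase and every barrier as measured from the minimum at the reactant end of the path. By bond order is meant the Wiberg bond order in the IAO basis.

How far does Si1 stand from O9 near the start of the stretch? At 2% of the stretch of the path in which the bonds change, the electronic energy at B3LYP-D3(BJ)/def2-SVP in the gas phase is 26.9 kcal/mol above the minimum at the reactant end of the path, with Si1-O9 at 2.20 Å (bond order 0.12), Si1-C7 at 1.94 Å (0.81).

And where does the transition state lie? The transition state is reached at 36% of the stretch of the path in which the bonds change. The bonds to inspect there are Si1-O9 and Si1-C7: at 36% of the stretch of the path in which the bonds change, the electronic energy at B3LYP-D3(BJ)/def2-SVP in the gas phase is 36.0 kcal/mol above the minimum at the reactant end of the path, with Si1-O9 at 1.85 Å (bond order 0.43), Si1-C7 at 2.05 Å (0.49).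

How high is that saddle point? The calculation gives a 28.9 kcal/mol barrier above the minimum at the reactant end of the path, in electronic energy at ωB97M-V/def2-TZVP//B3LYP-D3(BJ)/def2-SVP in the gas phase. Beside it stands a 36.0 kcal/mol barrier above the minimum at the reactant end of the path, in electronic energy at B3LYP-D3(BJ)/def2-SVP in the gas phase. The blind forecast of 32.0 kcal/mol for the barrier in electronic energy above the minimum at the reactant end of the path at B3LYP-D3(BJ)/def2-SVP in the gas phase lies 4.0 kcal/mol under the calculated value.

Which of Si1-O9 and Si1-C7 has moved less at that saddle point? At the transition state, Si1-C7 is less advanced than Si1-O9.

And do these two bonds change in sequence along the whole path? The blind forecast that Si1-O9 would change before Si1-C7 along the path has the numbers leaning for it: they put Si1-O9 ahead at the transition state, though not by enough on every measure for a firm call.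

On the position of the saddle point, the blind forecast that the transition state would be late does not hold: at the transition state the two forming and breaking bonds stand, on average, at 53% of their change in bond order; under 40% counts as early and over 60% as late, so it is central; the per cent of the stretch measures something else, the place on the way. The blind forecast that the path would run in one stage holds: the path runs in one stage.

The point at 36% of the stretch of the path in which the bonds change is not the path's end: its energy stands 5.3 kcal/mol above the minimum at the product end of the path. The whole step carries a 30.7 kcal/mol reaction energy between the minima at the two ends of the path, in electronic energy at B3LYP-D3(BJ)/def2-SVP in the gas phase.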